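As drawn, the step is `C/[N:8]=[N+:5](\C)[N-:2]C.c1csc([C:3]#[CH:4])c1>>C[N:8]1[N:5](C)[N:2](C)[C:3](c2cccs2)=[CH:4]1`. The step drawn here, read from left to right, is a 1,3-dipolar cycloaddition of an azimine to an alkyne. Two bonds have to be made: N8-C4 and N2-C3. No bond has to be broken outright. N8-N5 is a double bond in the azimine and drops to a single bond in the product. C4-C3 is the triple bond of the alkyne and ends as a double bond. N5-N2 is drawn as a single bond on both sides of the arrow.

The azimine is an open chain of three nitrogens, N8, N5 and N2, and each of them carries one methyl group. The central atom, N5, has the formal positive charge, and the end atom N2 has the formal negative charge. N8, the other end, has no formal charge. The partner is a terminal alkyne attached to a thiophene. C4 is the end of the triple bond and carries one hydrogen. C3 is the inner alkyne carbon and carries the thiophene ring, joined through the ring carbon next to sulfur. None of the thiophene atoms is among the labelled atoms. The two ends of the nitrogen chain meet the two alkyne carbons: N8 bonds to the hydrogen-bearing C4, and N2 bonds to the thiophene-bearing C3. The product is a neutral ring of five atoms, in which each nitrogen has three single bonds and no formal charge remains.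

Gas phase, electronic energies, barriers from the separated molecules; the geometries come from B3LYP-D3(BJ)/def2-SVP. 27.8 kcal/mol at B3LYP/def2-SVP, 18.6 kcal/mol at B3LYP-D3(BJ)/def2-SVP: this step's barrier moves by -9.2 kcal/mol between the two. The class's own record, 255 steps computed alike: a median move of -8.8 kcal/mol, eight of ten from -10.2 kcal/mol to -7.4 kcal/mol: this step lies inside that span. Add the class's median to a barrier at B3LYP/def2-SVP: in eight of ten or more of these steps the sum lay within 1.4 kcal/mol of the barrier at B3LYP-D3(BJ)/def2-SVP; on a next step of the class allow for as much. This step's own sum, 19.0 kcal/mol, misses its barrier at B3LYP-D3(BJ)/def2-SVP by 0.4 kcal/mol: within the allowance.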